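Let us begin with what the forecaster could see: the structures, the bonds that change, the level and the medium. It could see no number of the calculation, no energy, no length and no bond order. We put the step on the board: `[SH-:6].Cc1ccc([CH2:4][S+:7](C)C)cc1>>Cc1ccc([CH2:4][SH:6])cc1.C[S:7]C`.

As drawn, from left to right, this step is a bimolecular nucleophilic substitution at an onium salt by an anion.

Partner A is `[SH-:6]`, which bears S6, and partner B is `Cc1ccc([CH2:4][S+:7](C)C)cc1`, which bears C4 and S7.

Let us read the drawing slowly. S6 carries the negative charge of partner A. S7 carries a positive charge and two methyl groups, and its third bond goes to C4, a methylene carbon attached to the ring. A methyl group stands para to C4 on that ring. On the right of the arrow, S6 is bonded to C4, and S7 has departed with its two methyl groups as a neutral sulfide. So S6-C4 forms and C4-S7 breaks, and both products are neutral.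

Now we follow the forecaster's reasoning. The forecaster reasoned that a soft, polarizable sulfur anion would pair well with a soft carbon centre. It reasoned that the positive charge on S7 should make C4 electrophilic, and that a neutral sulfide should be a good group to lose. The ring should also help a flattening, partly cationic carbon at the transition state. The forecaster concluded that these features should ease the climb.

For the geometry, the forecaster reasoned that a sulfur atom at each end should give nearly symmetric bond lengths. It expected the neutralization of charge to make the step strongly exergonic, and that should shift the transition state toward the reactant side. The forecaster inferred that the breaking bond should be a little shorter than the forming bond, and it judged that the transition state would be early.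

Now we turn to the optimised structures, and we take the saddle point as our place to stand. It has a single imaginary frequency of 323i cm-1 and an angle S6-C4-S7 of 161° at the transition state. Along the path the bonds change in one stage.

Let us take the breaking bond, with C4-S7 measuring 1.86 Å at the reactant end of the path and C4-S7 measuring 2.41 Å at the transition state. The forecast of 2.30 Å for C4-S7 was 0.11 Å too short, which counts as a hit.

Then comes the forming bond, with S6-C4 measuring 1.85 Å at the product end of the path and S6-C4 measuring 2.80 Å at the transition state. The forecast of 2.50 Å for S6-C4 was 0.30 Å too short.

Next we ask how far each bond has come at that point. By bond order is meant the Wiberg bond order in the IAO basis, by charge the IAO charge, at B3LYP-D3(BJ)/ma-def2-SVP (with p functions on hydrogen). The saddle point carries a bond order of 0.27 for S6-C4 at the transition state and a bond order of 0.43 for C4-S7. S6-C4 has covered 27% of the way to its product bond order, and C4-S7 has covered 53% of the way to its product bond order. At the transition state, S6-C4 is less advanced than C4-S7. The calculation also assigns a synchronicity of 0.67 at the transition state. On average the two forming and breaking bonds stand at 40% of their change in bond order at the transition state. The blind forecast that the transition state would be early holds: this is an early transition state.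

What does the motion across the saddle look like? S6-C4 makes up 47% of the stretching of the two forming and breaking bonds in the imaginary mode, and C4-S7 makes up 53% of the stretching of the two forming and breaking bonds in the imaginary mode.

Let us also follow the electrons between the two partners. Partner A has given up 0.26 e of charge at the transition state, and partner B has taken up 0.26 e of charge at the transition state. We can draw two orbital gaps across the pair on the board. The gap from the HOMO of partner A to the LUMO of partner B at B3LYP-D3(BJ)/ma-def2-SVP (with p functions on hydrogen), 4.2 eV, is smaller than the gap from the HOMO of partner B to the LUMO of partner A at B3LYP-D3(BJ)/ma-def2-SVP (with p functions on hydrogen), 7.6 eV.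

That leaves the height of the climb, the last thing on our board. Unless something else is named, barriers are counted from the complex of the two partners and given in electronic energy, in a conductor-like polarizable continuum model of acetonitrile, at ωB97M-V/def2-TZVP//B3LYP-D3(BJ)/ma-def2-SVP (with p functions on hydrogen); the geometries were optimised in that medium too. We look at the continuum by itself for a moment. Going from the gas phase to a conductor-like polarizable continuum model of acetonitrile at B3LYP-D3(BJ)/ma-def2-SVP (with p functions on hydrogen), both on the geometries optimised in a conductor-like polarizable continuum model of acetonitrile, in electronic energy, raises the barrier, counted from the complex of the two partners, by 35.4 kcal/mol.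

Now we come to the barrier itself, across the functionals. One set of structures, the saddle point and the minima on both sides as optimised at B3LYP-D3(BJ)/ma-def2-SVP (with p functions on hydrogen), gives a barrier in electronic energy above the complex of the two partners in a conductor-like polarizable continuum model of acetonitrile of 11.4 kcal/mol at B3LYP-D3(BJ)/ma-def2-SVP (with p functions on hydrogen), 11.1 kcal/mol at B3LYP-D3(BJ)/def2-TZVP, 17.5 kcal/mol at M06-2X/def2-TZVP, 15.0 kcal/mol at PBE0-D3(BJ)/def2-TZVP and 18.5 kcal/mol at ωB97M-V/def2-TZVP. The blind forecast of 11.0 kcal/mol for the barrier in electronic energy above the complex of the two partners at ωB97M-V/def2-TZVP//B3LYP-D3(BJ)/ma-def2-SVP (with p functions on hydrogen) in a conductor-like polarizable continuum model of acetonitrile was 7.5 kcal/mol too low.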